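`CC[C:7]#[N+:3][CH-:4][C:2](C)=[C:8](C)[CH3:9]`

A: H9-C7 has to be made and H9-C9 has to be broken in this reaction: `CC[C:7]#[N+:3][CH-:4][C:2](C)=[C:8](C)[CH3:9]>>CC/[CH:7]=[N:3]/[CH:4]=[C:2](/C)[C:8](C)=[CH2:9]`. As drawn, from left to right, this step is a [1,6] shift of hydrogen from a methyl group, cis to the dipole on the far carbon of the vinyl group, to the nitrile carbon of a C-vinyl nitrile ylide, giving a 2-azatriene.

B: Where does H9 start, and what is attached along the way?

A: H9 starts on C9, a methyl carbon on C8. C8 also carries a methyl group and is double-bonded to C2. C2 carries a further methyl group and is joined to C4, which bears one hydrogen and the formal minus charge. C4 is joined to N3, which bears the formal plus charge and has a triple bond to C7. C7 carries the ethyl group.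

B: How many atoms does the chain from C9 to C7 hold?

A: Six: C9, C8, C2, C4, N3 and C7.

B: And the bonds in between?

A: C9-C8 rises to a double bond, C2-C4 rises to a double bond, and C8-C2 drops to a single bond. In the drawn product C7 bears the former H9 and the ethyl group and is double-bonded to N3, C9 is a methylene end, and neither N3 nor C4 has a formal charge.

B: That is the drawing. What is open is the path: how high the energy goes and where its summit lies. Which conventions do the numbers carry?

A: What follows is electronic energy at B3LYP-D3(BJ)/def2-SVP in the gas phase, with each barrier counted from the minimum at the reactant end of the path, wherever nothing else is named. For the bonds, the charges are IAO charges and the bond orders are of Wiberg's kind, in the IAO basis.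

B: Then take H9-C7 and H9-C9 at a point on the climb. What are their lengths, their orders and the energy there?

A: 25% of the way along the stretch of the path in which the bonds change, the electronic energy at B3LYP-D3(BJ)/def2-SVP in the gas phase lies 6.4 kcal/mol above the minimum at the reactant end of the path; H9-C7 measures 1.86 Å (bond order 0.10), H9-C9 measures 1.13 Å (0.84).

B: Where does the transition state lie?

A: The transition state comes at 55% of the stretch of the path in which the bonds change.

B: Does that count as early or late?

A: Early or late is judged here by the bond orders: on average the two forming and breaking bonds have come 41% of their way at the transition state (early under 40%, late over 60%), which makes it central; the place on the way, in per cent of the stretch, is a second measure.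

B: How high is the transition state?

A: The calculation finds a barrier of 9.9 kcal/mol above the minimum at the reactant end of the path, in electronic energy at B3LYP-D3(BJ)/def2-SVP in the gas phase. Beside that stands a barrier of 13.5 kcal/mol above the minimum at the reactant end of the path, in electronic energy at ωB97M-V/def2-TZVP//B3LYP-D3(BJ)/def2-SVP in the gas phase. The path has a single stage.

B: And on the far side of the transition state, where do H9-C7 and H9-C9 stand?

A: 99% of the way along the stretch of the path in which the bonds change, the electronic energy at B3LYP-D3(BJ)/def2-SVP in the gas phase lies 6.0 kcal/mol below the minimum at the reactant end of the path; H9-C7 measures 1.11 Å (bond order 0.87), H9-C9 measures 2.02 Å (0.04). From the point at 99% of that stretch the energy has 14.2 kcal/mol yet to fall to the minimum at the product end of the path. The step comes out at a reaction energy of -20.2 kcal/mol between the minima at the two ends of the path, in electronic energy at B3LYP-D3(BJ)/def2-SVP in the gas phase.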